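Let us start with what stands on the board. The reactant `O[CH:9]1[O:2][NH:1][NH:6][CH2:7]1` is a ring of five atoms: C9, O2, N1, N6 and C7, joined in that sequence and closed again from C7 to C9. C9 carries a hydroxyl group outside the ring and sits next to the ring oxygen O2. C7 is a plain methylene group, bonded to N6. The two nitrogens, N1 and N6, each bear a hydrogen, and N1 is also bonded to O2.

On the product side we have two molecules, `O[CH:9]=[CH2:7]` and `[H]/[N:6]=[NH+:1]/[O-:2]`. Two ring bonds are given up. C7-N6 breaks, and C9-O2 breaks. C9-C7 rises to a double bond, and N1-N6 rises to a double bond. In the three-atom fragment, N1 is drawn with a positive formal charge and O2 with a negative one.

What would one expect from the drawings alone? The forecaster reasoned that both ring bonds would lengthen in a single event, so that the path would run in one stage. The forecaster argued that the hydroxyl group on C9 could support positive character there while O2 took up the negative charge. It reasoned that the methylene end should have no comparable help, so C9-O2 was expected to change before C7-N6. The forecaster judged the three-atom fragment to be high in energy, so the transition state should come late. The barrier was expected to reflect two breaking bonds that would be only partly paid for by the new pi bonds.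

Now we walk the path from the ring toward the fragments. Two conventions come before anything else. For the energies, energies are given in electronic energy at B3LYP-D3(BJ)/def2-SVP in the gas phase, unless something else is named, and a barrier is counted from the minimum at the reactant end of the path. For the bonding, the charges are IAO charges and the bond orders are of Wiberg's kind, in the IAO basis.

We stop on the way up and look at the two ring bonds that join the carbon pair to the heteroatom chain. 26% into the stretch of the path in which the bonds change, the electronic energy at B3LYP-D3(BJ)/def2-SVP in the gas phase stands at 27.0 kcal/mol above the minimum at the reactant end of the path; C7-N6 is 1.74 Å long (bond order 0.81), C9-O2 is 1.85 Å long (0.62).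

Where does the top lie? In the calculation, the transition state lies at 48% of the stretch of the path in which the bonds change. As for its character, the blind forecast that the transition state would be late does not hold: judged by how far the bond changes have come, the transition state is central.

How high is it? At the top we find a 36.5 kcal/mol barrier in electronic energy above the minimum at the reactant end of the path at B3LYP-D3(BJ)/def2-SVP in the gas phase. On the same geometries, the second method gives a 46.7 kcal/mol barrier in electronic energy above the minimum at the reactant end of the path at ωB97M-V/def2-TZVP//B3LYP-D3(BJ)/def2-SVP in the gas phase. The blind forecast of 36.0 kcal/mol for the barrier in electronic energy above the minimum at the reactant end of the path at B3LYP-D3(BJ)/def2-SVP in the gas phase was 0.5 kcal/mol too low, which counts as a hit.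

Next we ask where each breaking bond passes its midpoint. On the nitrogen side, C7-N6 reaches half of its change at 48% of the stretch of the path in which the bonds change. On the oxygen side, C9-O2 reaches half of its change at 39% of that stretch. Now the sequence: the blind forecast that C9-O2 would change before C7-N6 along the path has the numbers leaning for it: they put C9-O2 ahead, though not by enough on every measure for a firm call.

Past the top, we look again at the same two distances, with the fragments moving apart. 77% into the stretch of the path in which the bonds change, the electronic energy at B3LYP-D3(BJ)/def2-SVP in the gas phase stands at 28.2 kcal/mol above the minimum at the reactant end of the path; C7-N6 is 2.34 Å long (bond order 0.15), C9-O2 is 2.35 Å long (0.11).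

One question remains on the board, the shape of the whole path. The blind forecast that the path would run in one stage holds: along the path the bonds change in one stage.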